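`CC(=O)[N-:5][N+:2](C)=[CH2:3].COC(=O)OC[C:9]#[CH:1]>>COC(=O)OC[C:9]1=[CH:1][N:5](C(C)=O)[N:2](C)[CH2:3]1`

`CC(=O)[N-:5][N+:2](C)=[CH2:3].c1cc(C[C:9]#[CH:1])co1>>CC(=O)[N:5]1[N:2](C)[CH2:3][C:9](Cc2ccoc2)=[CH:1]1`

One class holds both reactions shown: taken from left to right as drawn, either one is a 1,3-dipolar cycloaddition of an azomethine imine to an alkyne.

The methoxycarbonyloxy member and the 3-furyl member share one left-hand partner, the azomethine imine `[CH2:3]=[N+:2](C)[N-:5]C(C)=O`. Its N5 carries an acetyl group and a formal negative charge; N2 carries a methyl group and a formal positive charge and is double-bonded to the methylene carbon C3. The other left-hand molecule is in each case a terminal alkyne, with C1 as the end carbon, bound to hydrogen, and C9 as the inner carbon of the triple bond. On the right-hand side of either reaction stands one molecule with a five-membered ring. Around that ring run C9, C1, N5, N2 and C3, in this order. The right-hand side has two bonds that the left-hand side lacks, C3-C9 and N5-C1. C3-N2 is a double bond on the left and a single bond on the right; C9-C1 is triple on the left and double on the right. The two formal charges are gone from the right-hand side.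

The one group that is changed stands on the methylene carbon attached to C9: the methoxycarbonyloxy member has a methoxycarbonyloxy group there, bound through oxygen, and the 3-furyl member has a 3-furyl ring, bound through a ring carbon. On both sides of each reaction the group keeps this place, on no atom whose bonds change and next to none, with that methylene carbon between it and C9.

What is compared throughout is the electronic reaction energy in the gas phase; two reaction energies within 1.0 kcal/mol of each other are too close to call; otherwise the more negative one is named as the lower; right-hand side less left-hand side, taken between the separate, relaxed molecules of the two sides: that is either member's reaction energy; the same structures, those optimised at B3LYP-D3(BJ)/def2-SVP, are used at both levels.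

The methoxycarbonyloxy member's reaction energy at B3LYP-D3(BJ)/def2-SVP amounts to -69.1 kcal/mol, the 3-furyl member's to -66.6 kcal/mol, so that the methoxycarbonyloxy member lies 2.5 kcal/mol lower.

The methoxycarbonyloxy member has a reaction energy of -60.3 kcal/mol at B3LYP-D3(BJ)/def2-TZVP, the 3-furyl member one of -58.1 kcal/mol, so that the methoxycarbonyloxy member lies 2.2 kcal/mol lower.

The difference, the 3-furyl member's reaction energy less the methoxycarbonyloxy member's, is itself a reaction energy: that of a formal exchange, the 3-furyl member's reaction run forwards and the methoxycarbonyloxy member's run backwards.

Putting B3LYP-D3(BJ)/def2-TZVP in place of B3LYP-D3(BJ)/def2-SVP shifts the methoxycarbonyloxy member's reaction energy by +8.8 kcal/mol and the 3-furyl member's by +8.5 kcal/mol; with its sign, the difference is +2.5 kcal/mol before and +2.2 kcal/mol after the change, 0.3 kcal/mol apart.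

For this class the count runs over 263 pairs, which draw on 257 reactions: by size, reaction energies shift by 9.1 kcal/mol in the median and differences change by 0.4 kcal/mol; eight in ten differences change by no more than 0.8 kcal/mol; for the 197 pairs that can be ranked at B3LYP-D3(BJ)/def2-SVP, the ranking at B3LYP-D3(BJ)/def2-TZVP is the same in 189, reversed in none and too close to call in 8; this pair is one of the pairs counted for the class.

If a pair is a new one of this class, estimate the difference at B3LYP-D3(BJ)/def2-TZVP by the one at B3LYP-D3(BJ)/def2-SVP; eight times out of ten the two lie within 0.8 kcal/mol; of the 197 ranked pairs the ranking survives in 189; a difference changes by 0.4 kcal/mol in the median, a reaction energy on its own shifts by 9.1 kcal/mol: at least twice as much; the accuracy of either level is not what these counts test.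

This pair's own difference changes by 0.3 kcal/mol between the two settings, within the rule's 0.8 kcal/mol; the ranking is the same both times: the methoxycarbonyloxy member lies lower at B3LYP-D3(BJ)/def2-SVP and at B3LYP-D3(BJ)/def2-TZVP.

How often such an estimate holds was counted on some computed cases of the class; for further cases it may hold less often.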